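`C[CH:9]=[N+:6]=[N-:5].CC(=O)O[CH:4]=[C:2](C)C`

Start with the bonds, class. Two new bonds are needed: C9-C4 forms, and N5-C2 forms. Nothing is broken outright. Who brings what? The diazo compound `C[CH:9]=[N+:6]=[N-:5]` brings C9 at one end and N5 at the other, with N6 between them. The enol acetate `CC(=O)O[CH:4]=[C:2](C)C` brings C4, which bears the acetoxy group, and C2, which bears two methyl groups. Follow the drawing and you see that C9-N6 drops to a single bond, and C4-C2 drops to a single bond as well. The result is `CC(=O)O[C@H:4]1[C@@H:9](C)[N:6]=[N:5][C:2]1(C)C`, where N6 and N5 are joined by a double bond. At the saddle point the reacting atoms form a ring of five atoms: C9, N6, N5, C2 and C4.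

Now you want an energy. How high is the barrier, and how far does the answer depend on the level at which you ask? A convention comes before any number: the level is B3LYP-D3(BJ)/def2-SVP in the gas phase and the energies are given in electronic energy, unless something else is named; a barrier is counted from the separated molecules. All structures were optimised at that level, the saddle point and the minima on both sides alike; every other level is a single point on those structures.

For the geometry's own level you get a barrier of 11.9 kcal/mol in electronic energy above the separated molecules at B3LYP-D3(BJ)/def2-SVP in the gas phase. And the other side of the step? There the calculation finds a reaction energy in electronic energy between the separate, relaxed molecules of the two sides at B3LYP-D3(BJ)/def2-SVP in the gas phase that comes to -35.4 kcal/mol.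

Take the levels that carry the same functional name next. What does the one with the other basis set say? It returns a barrier of 10.8 kcal/mol in electronic energy above the separated molecules at B3LYP-D3(BJ)/6-31G(d)//B3LYP-D3(BJ)/def2-SVP in the gas phase. Against the starting level, going from B3LYP-D3(BJ)/def2-SVP to B3LYP-D3(BJ)/6-31G(d)//B3LYP-D3(BJ)/def2-SVP, in electronic energy in the gas phase, lowers the barrier, counted from the separated molecules, by 1.1 kcal/mol. Then comes the level whose name lacks the dispersion label, with a barrier of 20.3 kcal/mol in electronic energy above the separated molecules at B3LYP/6-31G(d)//B3LYP-D3(BJ)/def2-SVP in the gas phase. Here going from B3LYP-D3(BJ)/def2-SVP to B3LYP/6-31G(d)//B3LYP-D3(BJ)/def2-SVP, in electronic energy in the gas phase, raises the barrier, counted from the separated molecules, by 8.3 kcal/mol. Its value for the whole step is a reaction energy in electronic energy between the separate, relaxed molecules of the two sides at B3LYP/6-31G(d)//B3LYP-D3(BJ)/def2-SVP in the gas phase that comes to -29.8 kcal/mol.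

Two levels remain, each with another functional and another basis set. What do you read for the next one? You read a barrier of 14.3 kcal/mol in electronic energy above the separated molecules at PBE0-D3(BJ)/def2-TZVP//B3LYP-D3(BJ)/def2-SVP in the gas phase. Set beside the geometry's own level, going from B3LYP-D3(BJ)/def2-SVP to PBE0-D3(BJ)/def2-TZVP//B3LYP-D3(BJ)/def2-SVP, in electronic energy in the gas phase, raises the barrier, counted from the separated molecules, by 2.3 kcal/mol. For the remaining one the barrier is a barrier of 15.8 kcal/mol in electronic energy above the separated molecules at ωB97X-D/6-311+G(d,p)//B3LYP-D3(BJ)/def2-SVP in the gas phase. And the shift? In this case going from B3LYP-D3(BJ)/def2-SVP to ωB97X-D/6-311+G(d,p)//B3LYP-D3(BJ)/def2-SVP, in electronic energy in the gas phase, raises the barrier, counted from the separated molecules, by 3.9 kcal/mol. Outside that comparison, ωB97M-V/def2-TZVP, which benchmarks usually find more accurate, gives this step a barrier of 15.7 kcal/mol and a reaction energy of -43.0 kcal/mol on the same geometries.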